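The step to look at is `C/[N+:1]([CH2-:2])=[CH:8]/[C:9](C)=O.C/[CH:7]=[CH:3]/CC#N>>C[N:1]1[CH2:2][C@@H:7](C)[C@H:3](CC#N)[C@H:8]1[C:9](C)=O`. Start with the left partner. N1 carries a methyl group and the formal positive charge, and C2, a methylene end bonded to it, carries the formal negative charge. N1 is also joined to C8 by a double bond, and C8 bears the carbonyl carbon C9, which has a methyl group of its own. The right partner is an alkene with two different ends: C7 carries a methyl group and C3 a cyanomethyl group.

The step drawn here, read from left to right, is a 1,3-dipolar cycloaddition of an azomethine ylide to an alkene. Two bonds form, C8-C3 and C2-C7, and C3-C7 and N1-C8 each drop to a single bond. The product, `CC(=O)[C@@H]1[C@@H](CC#N)[C@H](C)CN1C`, holds a five-membered ring of one nitrogen and four carbons. The methyl group on the nitrogen stays where it was, and the cyanomethyl group stands on the ring carbon next to the one that bears the carbonyl group.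

Which saddle point is meant, and where do its structures come from? With methyl as the reference group it is exo, and it is s-cis for the carbonyl group on C8. The saddle point and the minima on both sides were optimised at B3LYP-D3(BJ)/def2-SVP, and every other level named below is a single point on those structures. Here the level is B3LYP-D3(BJ)/def2-SVP in the gas phase, energies are told in electronic energy and a barrier is measured from the separated molecules, save where something else is named.

What does a change of level do to the barrier? Take one basis set after another. From B3LYP-D3(BJ)/def2-SVP to B3LYP-D3(BJ)/def2-TZVP//B3LYP-D3(BJ)/def2-SVP the barrier, counted from the separated molecules, rises by 4.7 kcal/mol; both barriers are in electronic energy in the gas phase. Next comes one functional after another, on the same basis set. From B3LYP-D3(BJ)/def2-SVP to ωB97X-D/def2-SVP//B3LYP-D3(BJ)/def2-SVP the barrier, counted from the separated molecules, rises by 2.1 kcal/mol; both barriers are in electronic energy in the gas phase.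

How high, then, are the barriers themselves? Keeping the structures of the saddle point and of the minima on both sides as B3LYP-D3(BJ)/def2-SVP gave them, the barrier in electronic energy above the separated molecules in the gas phase is 0.5 kcal/mol at B3LYP-D3(BJ)/def2-SVP, 5.2 kcal/mol at B3LYP-D3(BJ)/def2-TZVP and 2.6 kcal/mol at ωB97X-D/def2-SVP.

The two partners also form a complex, and that opens one further question: how high is the saddle point when the count starts there? The calculation has a barrier that comes to 11.7 kcal/mol above the complex of the two partners, in electronic energy at B3LYP-D3(BJ)/def2-SVP in the gas phase. Counted from the complex of the two partners the barrier in electronic energy at B3LYP-D3(BJ)/def2-SVP in the gas phase is 11.2 kcal/mol higher than counted from the separated molecules. Keep basis-set superposition in mind: with a double-zeta basis, partners that sit close use each other's basis functions, so the complex and the saddle point both come out a few kcal/mol too low relative to the separated molecules.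

Now the two ends of the step, taken in the same order of levels. The first entry for the whole reaction is a reaction energy that comes to -51.7 kcal/mol between the separate, relaxed molecules of the two sides, in electronic energy at B3LYP-D3(BJ)/def2-SVP in the gas phase. The second is a reaction energy that comes to -43.9 kcal/mol between the separate, relaxed molecules of the two sides, in electronic energy at B3LYP-D3(BJ)/def2-TZVP//B3LYP-D3(BJ)/def2-SVP in the gas phase. The third is a reaction energy that comes to -62.3 kcal/mol between the separate, relaxed molecules of the two sides, in electronic energy at ωB97X-D/def2-SVP//B3LYP-D3(BJ)/def2-SVP in the gas phase. Outside that comparison, ωB97M-V/def2-TZVP, which benchmarks usually find more accurate, gives this step a reaction energy of -57.0 kcal/mol on the same geometries. ωB97M-V/def2-TZVP also gives this step a barrier of 5.3 kcal/mol above the separated molecules, though there it is not clearly the better level.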